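`C/[CH:3]=[CH:10]/CC#N.N#Cc1cccc([C:7](=[O:1])[O:9][OH:4])c1>>C[C@@H:3]1[C@@H:10](CC#N)[O:4]1.N#Cc1cccc([C:7]([OH:1])=[O:9])c1`

`C/[CH:3]=[CH:10]/CC#N.Clc1ccc([C:7](=[O:1])[O:9][OH:4])cc1>>C[C@@H:3]1[C@@H:10](CC#N)[O:4]1.Clc1ccc([C:7]([OH:1])=[O:9])cc1`

Read from left to right, both reactions drawn here are of one class: each is an epoxidation of an alkene by a peracid (the Prilezhaev reaction).

Same in the 3-cyanophenyl member and the 4-chlorophenyl member: the alkene `C/[CH:3]=[CH:10]/CC#N` and the reacting end of the peracid. The alkene's double bond is C3-C10; C3 carries a methyl group, C10 a cyanomethyl group. In the peracid, C7 is the carbonyl carbon, double-bonded to O1 and single-bonded to O9; O9 is bonded to O4, and O4 carries H4.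

The bond changes are the same for both members. C3-O4 and C10-O4 form, closing the epoxide, and C3-C10 drops to a single bond. O4-O9 breaks and O4-H4 breaks. H4-O1 forms, C7-O1 drops to a single bond, and O9-C7 rises to a double bond.

The one thing changed is the aryl group on C7: 3-cyanophenyl in one member, 4-chlorophenyl in the other. C7 keeps all its neighbours, and it is bonded to O9, the atom that loses O4. The substituent that differs stands further off, on the ring: the cyano group at ring position three, the chlorine at ring position four, counted from the ring carbon bonded to C7.

Products: the epoxide `C[C@H:3]1[O:4][C@@H:10]1CC#N` in both, with O4 as its ring oxygen, and a carboxylic acid, `N#Cc1cccc(C(=O)O)c1` for the 3-cyanophenyl member and `O=C(O)c1ccc(Cl)cc1` for the 4-chlorophenyl member.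

No structure is optimised anew for the other kind of energy: geometries and harmonic frequencies are those of B3LYP-D3(BJ)/def2-SVP; at 1.0 kcal/mol or less a gap counts as too close to call; for either member a barrier is the height above the separated molecules; the level and the medium stay the same throughout: B3LYP-D3(BJ)/def2-SVP, in the gas phase; for the free energies every molecule counts as an ideal gas at 1 atm and 298.15 K; the free energy, unlike the electronic energy, counts that two separate molecules give up free motion to reach one saddle point.

The 3-cyanophenyl member's barrier stands at 10.5 kcal/mol and the 4-chlorophenyl member's at 11.5 kcal/mol in electronic energy; at 1.0 kcal/mol apart the two are too close to call.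

For the 3-cyanophenyl member the barrier in free energy is 21.2 kcal/mol, for the 4-chlorophenyl member it is 22.3 kcal/mol; the 3-cyanophenyl member's is the lower by 1.1 kcal/mol.

Between electronic energy and free energy the two barriers move by +10.7 kcal/mol (the 3-cyanophenyl member) and +10.8 kcal/mol (the 4-chlorophenyl member); taken as the 4-chlorophenyl member's barrier less the 3-cyanophenyl member's, the gap is +1.0 kcal/mol in electronic energy and +1.1 kcal/mol in free energy, a move of 0.1 kcal/mol.

Among 551 counted pairs that 404 reactions of the class form, barriers move by 10.9 kcal/mol in the median, gaps by 0.3 kcal/mol, each taken without its sign; in eight of ten pairs the gap moves by 0.8 kcal/mol at most; where the gap is called in electronic energy, in 390 pairs, the order holds in free energy in 361, turns in none and is too close to call in 29; this pair is one of those counted.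

Turning to a further pair of the class, the gap in electronic energy stands for the gap in free energy, give or take 0.8 kcal/mol in eight cases of ten; a single barrier is another matter: its median move, 10.9 kcal/mol, is at least twice the gap's, 0.3 kcal/mol; these numbers leave aside how near the harmonic treatment comes to the truth.

This pair's own move of the gap, 0.1 kcal/mol, lies within the 0.8 kcal/mol of eight in ten; too close to call in electronic energy, the pair's order is called in free energy: the 3-cyanophenyl member has the lower barrier.

How often such an estimate holds was counted on some computed cases of the class; for further cases it may hold less often.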